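Note to self, on what the forecaster could see: the structures, the bonds that change, the level, the medium and the question asked. What it could not see: any number of the calculation. The step as drawn, labels on the reacting atoms: `[c:8]1(cc(OC)[c:6]([O:10][C:3]([CH:2]=[CH2:9])(C)C)[cH:7][c:5]1/C=C1\SC(=O)N(C1=O)[C@H](c1c(F)cccc1)C(=O)C1CC1)Br>>[C@@H](N1C(=O)S/C(C1=O)=C\[C:5]1[C@H:7]([CH2:9][CH:2]=[C:3](C)C)[C:6](=[O:10])C(=C[C:8]=1Br)OC)(c1ccccc1F)C(C1CC1)=O`

In kind, the step is the Claisen rearrangement of an allyl aryl ether.

Reading the drawing: in the reactant, O10 joins the ring carbon C6 to C3. C3 carries two methyl groups and the vinyl group made of C2 and C9. C7 is the ring CH next to C6, C5 next to it bears the side chain with the thiazolidinedione ring, and C8 bears the bromine. In the product, C9-C7 forms and C3-O10 breaks. O10-C6 becomes double, so C6 is now a ring ketone carbon. C2-C3 becomes double and C9-C2 falls to a single bond. In the ring, C6-C7 and C7-C5 drop to single bonds and C5-C8 becomes double.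

Now the forecast. The forecaster reasoned that the ring would become a cyclohexadienone, and that this would make the barrier high. It expected the two methyl groups on C3 to weaken the bond to O10 and to stabilise allyl-like positive character on that fragment. The forecaster concluded that these methyl groups should bring the barrier clearly down. It thought that the methoxy group, the acceptor on C5 and the bromine on C8 should give a further small reduction. In the gas phase it expected no outside help for polar character. For the bonds, it pictured bond breaking as ahead of bond making. The forecaster reasoned that the tertiary center should let go easily, and that forming a bond to a ring carbon would be costly. It expected C3-O10 to be stretched beyond the unsubstituted case, and it expected C9-C7 to be long.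

Now the calculation.

The energies and coordinates stem from OrbMol v2 (a neural network potential). The zero is the starting minimum, with gas-phase electronic energy.

The energy balance of the step comes out as an 8.7 kcal/mol reaction energy, from one end of the path to the other. The climb to the saddle point comes out as a 34.0 kcal/mol barrier. The blind forecast of 30.0 kcal/mol for the barrier lies 4.0 kcal/mol under the calculated value. The barrier comes from one starting conformer.

Next, the bonds. Bond orders are Wiberg values, by GFN2-xTB. The two drawn changes appear as C9-C7 with a bond order of 0.33 in the transition structure and C3-O10 with a bond order of 0.25. The allyl fragment has C2-C3 with a bond order of 1.40 and C9-C2 with a bond order of 1.49. Around C6 stand O10-C6 with a bond order of 1.48 and C6-C7 with a bond order of 1.21. Around C5 stand C7-C5 with a bond order of 1.21 and C5-C8 with a bond order of 1.50.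

Then the lengths. The optimised product has a C9-C7 distance of 1.57 Å in the path's last minimum. The saddle-point geometry has C9-C7 of length 2.18 Å at the saddle point. The guess of 2.50 Å for C9-C7 is 0.32 Å longer than the calculated value.

The ether bond is the other one to check. The optimised reactant has C3-O10 measuring 1.46 Å at the reactant end of the path. The saddle-point geometry has C3-O10 at 2.14 Å at the saddle point. The forecast of 2.30 Å for C3-O10 is 0.16 Å longer than the calculated value. The potential was trained to match ωB97M-V in def2-TZVPD. The energy of the saddle point was lowered by three tenths of a kcal/mol, a shift fitted to DFT on similar steps.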